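Exam question: for the reaction `C1[C@H]([C@@]23C(O[C@@H]1[C@H]1Cc4c(cc(=O)cc(c4[C@]12[OH:5])C=C3)C)=O)C.O=[C:3]([n+:8]1ccc(cc1)N1CCCC1)C(C)C.[O-:6]C(C)=O>>C1=Cc2cc(cc(C)c3c2[C@]2([O:5][C:3](C(C)C)=O)[C@H](C3)[C@@H]3C[C@@H](C)[C@@]21C(O3)=O)=O.[OH:6]C(=O)C.C1N(c2cc[n:8]cc2)CCC1`, how high is the barrier, and how long are O5-C3 and C3-N8 in the transition structure?

The drawn structures give the answer its frame. In the substrate, O5 is a hydroxyl oxygen that carries H5. The carbon bearing O5 carries no hydrogen and stands in a polycyclic framework. In the isobutyryl pyrrolidinopyridinium, the carbonyl carbon C3 is bonded to the ring nitrogen N8, which bears the formal positive charge. The acetate bears its formal negative charge on O6. On the product side, O5 is bonded to C3 in an ester, the former H5 is bonded to O6 in acetic acid, and N8 is a neutral ring nitrogen. Thus O5-C3 forms and H5-O6 forms, while C3-N8 breaks and O5-H5 breaks.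

What happens here is an acyl transfer from an acyl pyridinium ion to an alcohol, with a carboxylate taking the proton.

The forecaster was given the structures, the bonds that change, the method and what was asked, but no number. The forecaster reasoned that a very electrophilic carbonyl carbon and a good leaving group would help the step. The forecaster judged that neutralising the charges should help considerably. The forecaster argued that a hydroxyl group on a quaternary carbon inside a polycyclic cage should raise the barrier. It thought that the branched isobutyryl group next to C3 would raise it too. One would expect from these points a barrier above that of a simple secondary alcohol. The forecaster thought that C3-N8 would be long and weak in the cation. It expected this bond to stretch as the carbonyl carbon rehybridised. The forecaster reasoned that the proton would be largely on acetate at the saddle point. It concluded that O5 would then be a strong nucleophile and that O5-C3 would be fairly advanced. The forecaster assumed that the cage and the branched acyl group would prevent a very close approach.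

Both geometries and energies rest on OrbMol v2, a neural network potential. The potential approximates ωB97M-V with def2-TZVPD. Each electronic energy includes a correction from a small network taught on like steps at the potential's target DFT level. Barriers are counted from the minimum on the reactant side, as gas-phase electronic energy; at the reactant end the molecules lie together as one complex.

This step has an activation barrier of 8.5 kcal/mol. The blind forecast of 14.0 kcal/mol for the barrier turned out 5.5 kcal/mol too high. The whole step carries a reaction energy that comes to -23.9 kcal/mol between the minima at either end, where the products lie together as one complex. One conformer and arrangement of the partners was followed, and a lower one may exist.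

Now the geometry, beginning with the link between the alcohol and the acyl group. The ester shows an O5-C3 separation of 1.35 Å at the product end of the path, set against O5-C3 at 2.20 Å at the saddle point. The forecast of 1.70 Å for O5-C3 came out 0.50 Å too short.

For the proton, the two outer pictures give O5-H5 of length 1.01 Å at the start of the path and H5-O6 at 1.01 Å at the product end. Next come O5-H5 at 1.41 Å at the saddle point and H5-O6 at 1.07 Å in the transition state.

The bond orders are of Wiberg's kind, by GFN2-xTB. The proton's two bonds show an O5-H5 bond order of 0.22 in the transition state and an H5-O6 bond order of 0.62, and the attacking oxygen shows an O5-C3 bond order of 0.23. For the leaving nitrogen, the computed structure has a C3-N8 bond order of 0.87. Its distance to the acyl carbon appears as C3-N8 at 1.46 Å at the reactant end and C3-N8 at 1.51 Å at the saddle. The guess of 1.75 Å for C3-N8 was 0.24 Å too long. Zero-point energy is left out of the electronic energies, and a hydrogen moves in this step. The drawing leaves out a hydrogen bond from the former H5 to N8, present at the end. At the end of this path the pyridine has left the carbon; a shallow tetrahedral adduct on the way is not ruled out at the reference level.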